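Pair for my notes: `[BH3-:7][NH3+:3].COc1ccccc1[C:8](C(F)F)=[O:2]>>[BH2:7][NH2:3].COc1ccccc1[C@@H:8](C(F)F)[OH:2]` and `[BH3-:7][NH3+:3].FC(F)[C:8](c1ccccc1Cl)=[O:2]>>[BH2:7][NH2:3].FC(F)[C@H:8](c1ccccc1Cl)[OH:2]`.

Taken from left to right as drawn, the one reaction is a transfer of two hydrogens from an amine borane to a carbonyl group and so is the other.

Same in the 2-methoxyphenyl member and the 2-chlorophenyl member: the left-hand side holds the amine borane and a ketone. In the amine borane, B7 and N3 are bonded to each other. B7 has three hydrogens, H7 among them, and N3 has three, H3 among them; B7 is drawn with a negative formal charge, N3 with a positive one. In the ketone, C8 carries O2 through a double bond, plus a difluoromethyl group and a benzene ring. The right-hand side also holds two molecules. One has B7 bonded to N3, two hydrogens on each of these atoms and no formal charges drawn. The other is a secondary alcohol, with C8 as a stereocentre. New bonds on the right-hand side: H3-O2 and H7-C8. Gone from it: H3-N3 and B7-H7. C8-O2 drops to a single bond. The one change between the members is the substituent on the ring: a methoxy group in the 2-methoxyphenyl member, a chlorine atom in the 2-chlorophenyl member. The ring is bonded directly to C8 on both sides. The methoxy group or chlorine atom stands further off, on the ring carbon adjacent to the one bonded to C8, in the same place on both sides.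

Structures are not part of the comparison: reactants and products are those optimised at B3LYP-D3(BJ)/def2-SVP for both levels; gas phase and electronic energy are common to the four reaction energies; both reaction energies are defined alike: the difference between the separate, relaxed molecules of the two sides, with the left-hand side subtracted; which member has the lower, that is the more negative, reaction energy is said only for differences above 1.0 kcal/mol.

Taken at B3LYP/def2-SVP, the reaction energy is -24.5 kcal/mol in the 2-methoxyphenyl member's case and -27.3 kcal/mol in the 2-chlorophenyl member's: the 2-chlorophenyl member is lower in reaction energy by 2.8 kcal/mol.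

The 2-methoxyphenyl member's reaction energy at B3LYP-D3(BJ)/def2-SVP amounts to -25.3 kcal/mol, the 2-chlorophenyl member's to -27.6 kcal/mol: a difference of 2.3 kcal/mol, and the 2-chlorophenyl member lies lower.

The difference, the 2-chlorophenyl member's reaction energy less the 2-methoxyphenyl member's, is itself a reaction energy: that of a formal exchange, the 2-chlorophenyl member's reaction run forwards and the 2-methoxyphenyl member's run backwards.

The step from B3LYP/def2-SVP to B3LYP-D3(BJ)/def2-SVP changes the reaction energy of the 2-methoxyphenyl member by -0.8 kcal/mol and that of the 2-chlorophenyl member by -0.3 kcal/mol: the difference goes from -2.8 kcal/mol to -2.3 kcal/mol, a change of 0.5 kcal/mol.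

For this class the count runs over 271 pairs, which draw on 249 reactions: 0.3 kcal/mol is the median size of a difference's change, 0.5 kcal/mol that of a reaction energy's shift; in eight pairs out of ten the change is 0.6 kcal/mol or less; 202 pairs can be ranked at B3LYP/def2-SVP, and at B3LYP-D3(BJ)/def2-SVP the ranking is unchanged in 187, reversed in none and lost, as too close, in 15; this pair is part of that count.

Looking ahead to the next pair of this class, the difference at B3LYP/def2-SVP serves as the estimate at B3LYP-D3(BJ)/def2-SVP, to within 0.6 kcal/mol eight times out of ten; the ranking is kept in 187 of 202 ranked pairs; the 0.3 kcal/mol of a difference compares with 0.5 kcal/mol for a reaction energy on its own: larger, though not double; what is measured is the change of level, not the error of either level.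

This pair: a change of 0.5 kcal/mol in the difference, within the 0.6 kcal/mol that covers eight pairs in ten; the ranking is the same both times: the 2-chlorophenyl member lies lower at B3LYP/def2-SVP and at B3LYP-D3(BJ)/def2-SVP.

How often such an estimate holds was counted on some computed cases of the class; for further cases it may hold less often.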